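`Clc1ccc(/[CH:8]=[S+:7]/[O-:1])cc1.Cl[C:6]#[CH:9]`

C8-C9, O1-C6, C8-S7, C9-C6: which of these bonds have to be made and which have to be broken in the reaction `Clc1ccc(/[CH:8]=[S+:7]/[O-:1])cc1.Cl[C:6]#[CH:9]>>Clc1ccc([C@H:8]2[S:7][O:1][C:6](Cl)=[CH:9]2)cc1`?

As drawn, from left to right, this step is a 1,3-dipolar cycloaddition of a sulfine (a thiocarbonyl oxide) to an alkyne.

What does each partner bring? The sulfine is `[O-:1]/[S+:7]=[CH:8]/c1ccc(Cl)cc1`. Its carbon, C8, bears one hydrogen and a benzene ring with a chlorine atom para to C8. C8 is double-bonded to S7, which has a formal positive charge, and S7 is singly bonded to O1, which has a formal negative charge. The alkyne is `[CH:9]#[C:6]Cl`, and it has just two carbons, joined by a triple bond: C6 bears chlorine and C9 bears hydrogen.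

Which bonds change between these atoms? Two bonds form. C8-C9 joins the sulfine carbon to the hydrogen-bearing carbon of the alkyne, and O1-C6 joins the sulfine oxygen to the chlorine-bearing carbon. C8-S7 drops to a single bond. C9-C6, a triple bond in the alkyne, is a double bond in the product. As drawn, no bond breaks, and the bond between O1 and S7 is single on both sides.

What is new in the product, `Cl[C:6]1=[CH:9][C@@H:8](c2ccc(Cl)cc2)[S:7][O:1]1`? It has a ring of five atoms, closed by the two new bonds: C8, S7, O1, C6 and C9. The formal charges on S7 and O1 are gone. C8 now bears hydrogen, the chlorinated benzene ring, S7 and C9, and it is drawn as a stereocentre of one configuration. C6 bears O1 and chlorine on the ring's carbon-carbon double bond, and C9 bears hydrogen and C8.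

Barriers from the separated molecules, in electronic energy, in the gas phase, on geometries optimised at B3LYP-D3(BJ)/def2-SVP. +8.4 kcal/mol: by so much this step's barrier moves from B3LYP-D3(BJ)/def2-SVP, 11.0 kcal/mol, to ωB97M-V/def2-TZVP, 19.4 kcal/mol. Eight of ten of the 511 steps of its class computed alike show a move between +9.5 kcal/mol and +11.7 kcal/mol, with a median of +10.6 kcal/mol: this step lies under the lower end of that span. The barrier at B3LYP-D3(BJ)/def2-SVP with the class's median added came within 1.1 kcal/mol of the barrier at ωB97M-V/def2-TZVP in eight of ten or more of these steps: allow for as much on a next step of the class. On this step itself 11.0 kcal/mol with the median added gives 21.6 kcal/mol, 2.2 kcal/mol from the 19.4 kcal/mol at ωB97M-V/def2-TZVP: outside that allowance.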